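In `CC(C)(C)[S@@:1](=[O:4])[S:2][CH2:3]c1ccc(Cl)cc1>>CC(C)(C)[S:1][OH:4].Clc1ccc([CH:3]=[S:2])cc1` one bond has to be made, H3-O4, and two have to be broken, H3-C3 and S2-S1. As drawn, from left to right, this step is a syn elimination of a thiosulfinate over five centres, giving a thiocarbonyl compound and a sulfenic acid. The reactant `CC(C)(C)[S@@:1](=[O:4])[S:2][CH2:3]c1ccc(Cl)cc1` is a single molecule whose centre is a chain of two sulfur atoms, S1 and S2. S1 carries a tert-butyl group, the doubly bonded oxygen O4 and S2, and it is drawn as a stereocentre of defined configuration. S2 has two single bonds, to S1 and to C3. C3 is a benzylic methylene carbon bearing H3, a second hydrogen and a phenyl ring with chlorine in the para position. O4 has S1 as its sole bonded neighbour, and no formal charge is drawn on any atom. At the saddle point the reacting atoms H3, C3, S2, S1 and O4 form a ring of five atoms. Two molecules result. In the sulfenic acid `CC(C)(C)[S:1][OH:4]`, O4 bears the former H3, S1-O4 drops to a single bond, and S1 is left with the tert-butyl group and O4 as its two neighbours. In the thiocarbonyl compound `[S:2]=[CH:3]c1ccc(Cl)cc1`, C3-S2 rises to a double bond; C3 bears one hydrogen and the aryl ring, and S2 is terminal. Both barriers are electronic energies in the gas phase, counted from the reactant at its lowest located minimum, on geometries from B3LYP-D3(BJ)/def2-SVP. 22.3 kcal/mol at M06-2X/def2-TZVP, 24.5 kcal/mol at ωB97M-V/def2-TZVP: this step's barrier moves by +2.2 kcal/mol between the two. Computed alike, 96 steps of its class show a median move of +2.1 kcal/mol; eight of ten moves range from +1.8 kcal/mol to +2.2 kcal/mol: this step lies at the upper edge of that span. Take the barrier at M06-2X/def2-TZVP of a next step computed alike and add the median of its class; the barrier at ωB97M-V/def2-TZVP should lie within 0.3 kcal/mol of that: in the class itself that held for eight of ten or more of the steps. This step's own barriers, 22.3 kcal/mol at M06-2X/def2-TZVP and 24.5 kcal/mol at ωB97M-V/def2-TZVP, differ by 2.2 kcal/mol; the sum with the median, 24.4 kcal/mol, is 0.1 kcal/mol off, within the allowance. The 96 steps counted include this step.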